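`C[n:7]1[n:1][n:5][c:6](CCc2ccccc2)[n:8]1`

Look at the substituents on the ring. A methyl group sits on N7, and C6 carries a chain of two methylene groups that ends in a phenyl ring. N8 stands between those two substituted atoms and bears no group, and neither N1 nor N5 bears one. You can walk the reactant's five-membered ring in the order N7, N1, N5, C6, N8 and back to N7, which makes four nitrogens and one carbon.

Here is the step as drawn: `C[n:7]1[n:1][n:5][c:6](CCc2ccccc2)[n:8]1>>C[N-:7][N+:8]#[C:6]CCc1ccccc1.[N:1]#[N:5]`. The step drawn here, read from left to right, is a loss of dinitrogen from a 2,5-disubstituted tetrazole to a nitrile imine.

Which bonds have to change? Two ring bonds break, C6-N5 and N7-N1. In the products C6-N8 is drawn as a triple bond, and so is N1-N5. What stays joined? N7, N8 and C6 remain a chain of three atoms, and the drawing puts a negative charge on N7 and a positive charge on N8. N1 and N5 leave as dinitrogen.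

What should such a step cost? Here you can follow a forecaster who saw only these structures. The forecaster reasoned that the main cost would be the stabilization given up by the intact ring. It argued that the three-atom chain would be well stabilized only once it was nearly linear. The strength of the new triple bond in dinitrogen should appear only when N1-N5 had fully shortened. A methyl group on N7 should help a negative charge there only slightly, and the saturated chain on C6 should do little. From these costs the forecaster reasoned its way to a figure for the barrier.

And the two bonds that break? The forecaster reasoned that N7-N1 would stretch first, because it pictured a single bond between two nitrogens with repelling lone pairs. It expected C6-N5 to follow, because it credited that bond with double-bond character inside the ring. The forecaster expected a central transition state, because it judged that the stabilization lost and the strength of the dinitrogen bond gained would balance. The path should run in one stage through one saddle with no intermediate.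

Now turn to the calculation, and keep your eye on two things as you go: the energy, and the two ring bonds that break. What follows is electronic energy at B3LYP-D3(BJ)/def2-SVP in the gas phase wherever nothing else is named, with each barrier counted from the minimum at the reactant end of the path. Bond orders are Wiberg bond orders in the IAO basis and charges are IAO charges.

Stop at a point on the climb and read both ring bonds there, each by its length and by its bond order. 49% into the stretch of the path in which the bonds change, the electronic energy at B3LYP-D3(BJ)/def2-SVP in the gas phase stands at 42.0 kcal/mol above the minimum at the reactant end of the path; C6-N5 is 1.67 Å long (bond order 0.71), N7-N1 is 2.09 Å long (0.43).

Where does the transition state sit in that stretch? The transition state comes at 57% of the stretch of the path in which the bonds change. The blind forecast that the transition state would be central does not hold: judged by how far the bond changes have come, the transition state is late.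

How high is that saddle? The calculation finds a barrier of 43.3 kcal/mol in electronic energy above the minimum at the reactant end of the path at B3LYP-D3(BJ)/def2-SVP in the gas phase. Alongside it stands a barrier of 50.5 kcal/mol in electronic energy above the minimum at the reactant end of the path at ωB97M-V/def2-TZVP//B3LYP-D3(BJ)/def2-SVP in the gas phase. On the height of the climb, the blind forecast of 42.0 kcal/mol for the barrier in electronic energy above the minimum at the reactant end of the path at B3LYP-D3(BJ)/def2-SVP in the gas phase was 1.3 kcal/mol too low, which counts as a hit.

Now go past the saddle and read the same two ring bonds again, in the same way, with the energy beside them. 97% into the stretch of the path in which the bonds change, the electronic energy at B3LYP-D3(BJ)/def2-SVP in the gas phase stands at 31.3 kcal/mol above the minimum at the reactant end of the path; C6-N5 is 2.42 Å long (bond order 0.08), N7-N1 is 2.51 Å long (0.08). At 97% of that stretch the path is not yet at its end: the energy there lies 8.2 kcal/mol above the minimum at the product end of the path. The calculation gives a reaction energy in electronic energy between the minima at the two ends of the path at B3LYP-D3(BJ)/def2-SVP in the gas phase that comes to 23.1 kcal/mol.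

Do the bonds change in one sweep or in stages? The blind forecast that the path would run in one stage holds: along the path the bonds change in one stage. And which ring bond moves ahead? The forecast that N7-N1 would change before C6-N5 along the path has the numbers leaning in its favor: they put N7-N1 ahead on the climb, though not by enough on every measure for a firm call.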